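On seeing `N#CC[C:2]#[N+:1][S-:6].C[C:5](c1cccnc1)=[CH2:3]>>C[C@:5]1(c2cccnc2)[S:6][N:1]=[C:2](CC#N)[CH2:3]1`, the forecaster reasoned that the cyanomethyl group on C2 would activate the reacting end only weakly.

As drawn, from left to right, this step is a 1,3-dipolar cycloaddition of a nitrile sulfide to an alkene. Partner A is `N#CC[C:2]#[N+:1][S-:6]`, which bears N1, C2 and S6, and partner B is `[CH2:3]=[C:5](C)c1cccnc1`, which bears C3 and C5. What do the drawings themselves say about the change? Partner A is a chain: S6 is bonded to N1, N1 is joined to C2 by a triple bond, and C2 carries the cyanomethyl group. Partner B has a double bond between C3 and C5; C3 is a bare methylene end, and C5 carries the methyl group and the pyridyl ring. C2-C3 and S6-C5 are the two bonds that form, and C3-C5 drops to a single bond. The product is a five-membered ring with sulfur and nitrogen as neighbours. Reading round it, S6 is bonded to N1, N1 to C2, C2 to C3, C3 to C5, and C5 back to S6. N1 and C2 are joined by a double bond in the product as drawn.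

How high should the barrier be? The forecaster judged that the pyridyl ring on C5 would withdraw only mildly. It reasoned that the double bond would otherwise be unactivated. It concluded that the barrier should be ordinary for a concerted cycloaddition.

What should the two new bonds look like at the transition state? The forecaster reasoned that S6-C5 should stay long and little developed. It argued that C5 would end up quaternary and that sulfur bonds would be long and soft. It expected C2-C3 to be the shorter bond, with C3 an open methylene end.

How far along the path should that transition state lie? The forecaster concluded that an ordinary barrier and an exothermic ring closure should place it early, before the midpoint.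

With the forecast laid out, the question passes to the calculation: what does the climb come to? Energies are given in free energy (harmonic, 1 M) at ωB97M-V/def2-TZVP//B3LYP-D3(BJ)/def2-SVP in the gas phase, unless something else is named, and a barrier is counted from the complex of the two partners. The calculation arrives at a barrier of 15.3 kcal/mol in free energy (harmonic, 1 M) above the complex of the two partners at ωB97M-V/def2-TZVP//B3LYP-D3(BJ)/def2-SVP in the gas phase. The blind forecast of 17.0 kcal/mol for the barrier in free energy (harmonic, 1 M) above the complex of the two partners at ωB97M-V/def2-TZVP//B3LYP-D3(BJ)/def2-SVP in the gas phase was 1.7 kcal/mol too high, which counts as a hit. The closed ring comes with a reaction energy in free energy (harmonic, 1 M) between the minima at the two ends of the path at ωB97M-V/def2-TZVP//B3LYP-D3(BJ)/def2-SVP in the gas phase that comes to -42.7 kcal/mol.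

Which frontier orbitals of the two partners lie closest? Partner A has the HOMO of partner A at -6.3 eV at B3LYP-D3(BJ)/def2-SVP and the LUMO of partner A at -1.1 eV at B3LYP-D3(BJ)/def2-SVP. Partner B has the HOMO of partner B at -6.5 eV at B3LYP-D3(BJ)/def2-SVP and the LUMO of partner B at -1.3 eV at B3LYP-D3(BJ)/def2-SVP. Set side by side, the gap from the HOMO of partner A to the LUMO of partner B at B3LYP-D3(BJ)/def2-SVP, 5.0 eV, is smaller than the gap from the HOMO of partner B to the LUMO of partner A at B3LYP-D3(BJ)/def2-SVP, 5.4 eV.

Where do the two new bonds stand at the saddle point? The optimised structure shows C2-C3 measuring 2.21 Å at the transition state, and the path ends with C2-C3 measuring 1.51 Å at the product end of the path. The blind forecast of 2.15 Å for C2-C3 at the transition state was 0.06 Å too short, which counts as a hit. The sulfur side comes next. Here the optimised structure shows S6-C5 measuring 3.10 Å, and the path ends with S6-C5 measuring 1.91 Å at the product end of the path. The blind forecast of 2.55 Å for S6-C5 at the transition state was 0.55 Å too short.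

Where does the charge sit while those bonds close? The charges are IAO charges and the bond orders are of Wiberg's kind, in the IAO basis, at B3LYP-D3(BJ)/def2-SVP. On the sulfur end the path runs from a charge of -0.08 e on S6 at the reactant end of the path to a charge of -0.01 e on S6 at the transition state. The carbon that receives sulfur runs from a charge of 0.03 e on C5 at the reactant end of the path to a charge of 0.05 e on C5 at the transition state. The methylene end runs from a charge of -0.33 e on C3 at the reactant end of the path to a charge of -0.32 e on C3 at the transition state. The carbon that receives it runs from a charge of 0.11 e on C2 at the reactant end of the path to a charge of 0.10 e on C2 at the transition state.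

How far have the bonds come in terms of order? The two new bonds show a C2-C3 bond order of 0.28 and an S6-C5 bond order of 0.15. The bonds already present in the partners carry a C2-N1 bond order of 2.18 and a C3-C5 bond order of 1.59. C2-C3 has covered 28% of the way to its product bond order, and S6-C5 has covered 17% of the way to its product bond order. On average the two forming bonds stand at 23% of their change in bond order.

The last question is the look of the transition state: does it lie near the partners or near the ring? The path runs in one stage. Along the path C2-C3 changes before S6-C5. The blind forecast that the transition state would be early holds: this is an early transition state.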